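How far does the barrier of this step depend on the kind of calculation, and what do I allow for on a next step of its class: `N[C:4](O)=[CH2:3].C=[C:5](C)[CH:6]=O>>C=[C:5](C)[CH2:3][C@:4](N)(O)[CH:6]=O`?

The bonds that have to be made and broken come straight from the labels: C5-C3 forms, C6-C4 forms, C5-C6 breaks, and C4-C3 drops to a single bond. A class means here the same pattern of bonds that form, break or change their order, between the same elements; its members are steps of two public data sets, computed anew.

Now take the two molecules in turn. The molecule `[CH2:3]=[C:4](N)O` is a neutral two-carbon alkene. Its C3 is a methylene end carrying two hydrogens. Its C4 carries an amino group and a hydroxyl group, and both groups stay on C4 throughout the step. The molecule `C=[C:5](C)[CH:6]=O` is methacrolein, also neutral. Its C5 carries a methylene end through a double bond, a methyl group, and C6. Its C6 is the aldehyde carbon, with one oxygen and one hydrogen. The methylene end and the methyl group stay on C5, and the oxygen and hydrogen stay on C6. No hydrogen changes its atom anywhere in the step.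

Each molecule supplies two of the reacting atoms: C3 and C4 from the alkene, C5 and C6 from methacrolein. At the saddle point these reacting atoms form a ring of four atoms, with C3 joined to C4 and C5, and C6 joined to C4 and C5.

The product `C=[C:5](C)[CH2:3][C@:4](N)(O)[CH:6]=O` is one open-chain molecule. C3 is now a methylene group between C5 and C4, and C5 bears C3 where it bore C6. C4 is now a saturated carbon bearing the amino group, the hydroxyl group, C3 and the aldehyde carbon C6, drawn with one defined configuration.

Gas phase, electronic energies, barriers from the separated molecules; the geometries come from B3LYP-D3(BJ)/def2-SVP.

This step's barrier is 67.7 kcal/mol at M06-2X/def2-TZVP and 67.2 kcal/mol at ωB97M-V/def2-TZVP: it moves by -0.5 kcal/mol.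

In its class, 189 steps computed alike, the same change comes to +0.1 kcal/mol in the median and to between -1.0 kcal/mol and +1.5 kcal/mol in eight of ten: this step lies inside that span.

The class's median move, +0.1 kcal/mol, is small: what counts on a next step of this class computed alike is the allowance: the barrier at M06-2X/def2-TZVP with the median added came within 1.4 kcal/mol of the barrier at ωB97M-V/def2-TZVP in eight of ten or more of these steps.

On this step itself 67.7 kcal/mol with the median added gives 67.8 kcal/mol, 0.6 kcal/mol from the 67.2 kcal/mol at ωB97M-V/def2-TZVP: within that allowance; with nothing added the two barriers lie 0.5 kcal/mol apart; this step is one of the 189 steps counted.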